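Notes to self on the fragmentation of `[H]/N=C(\C)C(=C)/C=C\N`. What the forecaster could see: the drawn structures, the list of bonds that change, the method and the medium. What it could not see: any energy, any length, any bond order of the calculation.

The whole reaction with labels is `[H]/N=[C:8](\C)[C:9](=C)/[CH:1]=[CH:7]\[NH2:5]>>[H]/N=[CH:8]\C.[H]/[N:5]=[CH:7]/[CH:1]=[C:9]=C`. Reading it off the drawing: N5 carries the hydrogen H5 and sits on C7. C7 is joined to C1, C1 to C9, and C9 to C8, the imine carbon that bears a methyl group. C9 also carries a methylene end. In this step C8-H5 forms, N5-H5 breaks and C8-C9 breaks. The products are the small imine `[H]/N=[CH:8]\C` and the fragment `[H]/[N:5]=[CH:7]/[CH:1]=[C:9]=C`, in which C9 has two double bonds as drawn. The reacting atoms H5, N5, C7, C1, C9 and C8 form a ring of six atoms at the transition state.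

Now the forecast. The forecaster pictured H5 handed across the ring from N5 to C8 while the link from C8 to C9 lets go. The forecaster reasoned that the amino nitrogen should be a good source of hydrogen, because its lone pair would feed into the neighbouring double bond. It thought that the nitrogen on C8 would help the new bond to hydrogen and let the small fragment leave as a closed-shell imine. Against that, the forecaster argued that turning a conjugated system into an allene would have to be paid for, so the barrier should be high. The forecaster expected it to be lower than that of a plain hydrocarbon case, though it thought the help of the two nitrogen groups would not be dramatic. For the geometry, the forecaster expected the breaking carbon-carbon bond to be stretched beyond a single bond but not yet severed. The hydrogen should sit roughly midway between N5 and C8, with the forming bond expected to be somewhat longer than the breaking one. The forecaster judged that a hydrogen shared about evenly would make the transition state central.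

On to the calculation, geometry to begin with. The carbon-carbon bond of the ring shows a C8-C9 distance of 1.50 Å at the reactant end of the path, and the saddle point has a C8-C9 distance of 2.10 Å at the transition state. For this bond, the forecast of 2.12 Å for C8-C9 is 0.02 Å longer than the calculated value and counts as a hit. The hydrogen comes next. It starts from an N5-H5 distance of 1.03 Å at the reactant end of the path. The optimised saddle point shows a C8-H5 distance of 1.29 Å at the transition state and an N5-H5 distance of 1.38 Å. The guess that the forming bond to hydrogen would be longer than the breaking one does not hold. The forecast of 1.42 Å for C8-H5 is 0.13 Å longer than the calculated value and counts as a hit. Once the fragments have parted, the new bond has settled to a C8-H5 distance of 1.10 Å at the product end of the path.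

What moves at the saddle point? The structure has a single imaginary frequency of 1332i cm-1. Within that mode, of the stretching of the three forming and breaking bonds in the imaginary mode, C8-H5 makes up 48%, and of the stretching of the three forming and breaking bonds in the imaginary mode, N5-H5 makes up 51%. For the carbon-carbon bond, of the stretching of the three forming and breaking bonds in the imaginary mode, C8-C9 makes up 2%.

How far along is each bond? A convention is needed here: by bond order is meant the Wiberg bond order in the IAO basis, by charge the IAO charge. The three bonds that form or break appear as C8-H5 with a bond order of 0.50 at the transition state, N5-H5 with a bond order of 0.38 and C8-C9 with a bond order of 0.36. Around the remainder of the ring I find N5-C7 with a bond order of 1.55, C1-C7 with a bond order of 1.33 and C9-C1 with a bond order of 1.46. Expressed as progress, C8-H5 stands at 56% of its change in bond order, and N5-H5 stands at 54% of its change in bond order. For the two bonds to hydrogen, at the transition state, C8-H5 and N5-H5 are about equally far along. For the bond between the fragments, C8-C9 stands at 65% of its change in bond order at the transition state. Over all of them, the three forming and breaking bonds have made 58% of their change in bond order on average. As to the course of the path, the path runs in one stage. Where the saddle point lies on it: the blind forecast that the transition state would be central holds: this is a central transition state.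

Energies to finish. The convention: unless something else is named, an energy here is an electronic energy at B3LYP-D3(BJ)/def2-SVP in the gas phase, and a barrier is counted from the minimum at the reactant end of the path. From end to end the calculation gives a reaction energy of 40.4 kcal/mol in electronic energy between the minima at the two ends of the path at B3LYP-D3(BJ)/def2-SVP in the gas phase. Single points on the same geometries yield a barrier in electronic energy above the minimum at the reactant end of the path at M06-2X/def2-TZVP//B3LYP-D3(BJ)/def2-SVP in the gas phase that comes to 78.6 kcal/mol. A further functional returns a barrier in electronic energy above the minimum at the reactant end of the path at ωB97M-V/def2-TZVP//B3LYP-D3(BJ)/def2-SVP in the gas phase that comes to 78.4 kcal/mol. The geometry's own method leads to a barrier in electronic energy above the minimum at the reactant end of the path at B3LYP-D3(BJ)/def2-SVP in the gas phase that comes to 77.4 kcal/mol. On the height of the climb, the blind forecast of 44.0 kcal/mol for the barrier in electronic energy above the minimum at the reactant end of the path at B3LYP-D3(BJ)/def2-SVP in the gas phase lies 33.4 kcal/mol under the calculated value.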